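I start with the ring of five atoms in which the bonds change, and I write the step out: `COC(=O)C[N:3]=[N+:9]=[N-:5].O=[N+]([O-])c1ccc([N:8]=[C:6]=O)cc1>>COC(=O)C[n:3]1[n:9][n:5][n:8](-c2ccc([N+](=O)[O-])cc2)[c:6]1=O`. The ring runs N3, N9, N5, N8, C6. The azide brings N3, N9 and N5. N3 carries the methylene with the ester group. The isocyanate brings N8 and C6. N8 carries the nitro-substituted aryl ring, and C6 keeps its oxygen. Two bonds form: N3-C6 and N5-N8. C6-N8 and N3-N9 each drop to a single bond.

The step drawn here, read from left to right, is a 1,3-dipolar cycloaddition of an organic azide to an isocyanate.

How high is the climb to the saddle point? Which number do I call the barrier? How far does that number move with the kind of energy, the level and the medium?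

I need a convention before any energy. Here the level is ωB97M-V/def2-TZVP//B3LYP-D3(BJ)/def2-SVP in the gas phase, energies are told in electronic energy and a barrier is measured from the separated molecules, save where something else is named. The step faces a barrier of 17.5 kcal/mol at ωB97M-V/def2-TZVP//B3LYP-D3(BJ)/def2-SVP in the gas phase, in electronic energy, above the separated molecules.

Now I take the kinds of energy in turn. Zero-point energy comes in, and the step stands at a barrier of 18.4 kcal/mol at ωB97M-V/def2-TZVP//B3LYP-D3(BJ)/def2-SVP in the gas phase, in electronic energy with zero-point energy, above the separated molecules. Enthalpy is the next kind, and here I find a barrier of 17.9 kcal/mol at ωB97M-V/def2-TZVP//B3LYP-D3(BJ)/def2-SVP in the gas phase, in enthalpy, above the separated molecules.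

The next quantity is the one that enters a rate equation: what it costs at a given temperature to bring the starting molecules to the transition state, heat and disorder both counted. The calculation assigns the step a barrier of 31.3 kcal/mol at ωB97M-V/def2-TZVP//B3LYP-D3(BJ)/def2-SVP in the gas phase, in free energy (harmonic, 1 atm), above the separated molecules. Low modes are the next switch. I arrive at a barrier of 32.6 kcal/mol at ωB97M-V/def2-TZVP//B3LYP-D3(BJ)/def2-SVP in the gas phase, in free energy (low modes after Grimme, 1 atm), above the separated molecules. The standard state is the final switch. I land on a barrier of 29.4 kcal/mol at ωB97M-V/def2-TZVP//B3LYP-D3(BJ)/def2-SVP in the gas phase, in free energy (harmonic, 1 M), above the separated molecules. With both switches thrown, the step stands at a barrier of 30.8 kcal/mol at ωB97M-V/def2-TZVP//B3LYP-D3(BJ)/def2-SVP in the gas phase, in free energy (low modes after Grimme, 1 M), above the separated molecules.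

Now I hold the structures still and swap the method. Level after level on the same structures (the saddle point and the minima on both sides, from B3LYP-D3(BJ)/def2-SVP), the barrier in electronic energy above the separated molecules in the gas phase reads 13.9 kcal/mol at B3LYP-D3(BJ)/def2-SVP, 15.5 kcal/mol at M06-2X/6-31G(d), 20.1 kcal/mol at M06-2X/def2-TZVP, 15.1 kcal/mol at ωB97X-D/def2-SVP and 17.5 kcal/mol at ωB97M-V/def2-TZVP.

I set each one against the method that made the geometry. Set against B3LYP-D3(BJ)/def2-SVP, M06-2X/6-31G(d)//B3LYP-D3(BJ)/def2-SVP raises the barrier, counted from the separated molecules, by 1.6 kcal/mol; both barriers are in electronic energy in the gas phase. Next in line, set against B3LYP-D3(BJ)/def2-SVP, M06-2X/def2-TZVP//B3LYP-D3(BJ)/def2-SVP raises the barrier, counted from the separated molecules, by 6.2 kcal/mol; both barriers are in electronic energy in the gas phase. Then, set against B3LYP-D3(BJ)/def2-SVP, ωB97X-D/def2-SVP//B3LYP-D3(BJ)/def2-SVP raises the barrier, counted from the separated molecules, by 1.2 kcal/mol; both barriers are in electronic energy in the gas phase.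

Continuum media come now, one at a time. Going from the gas phase to a conductor-like polarizable continuum model of acetonitrile at B3LYP-D3(BJ)/def2-SVP, in electronic energy, moves the barrier, counted from the separated molecules, by 0.3 kcal/mol: the two values count as about the same. Next, going from the gas phase to the SMD (solvation model based on density) continuum model of acetonitrile at B3LYP-D3(BJ)/def2-SVP, in electronic energy, lowers the barrier, counted from the separated molecules, by 1.4 kcal/mol. Then, going from the gas phase to a conductor-like polarizable continuum model of toluene at B3LYP-D3(BJ)/def2-SVP, in electronic energy, moves the barrier, counted from the separated molecules, by 0.2 kcal/mol: the two values count as about the same. And going from the gas phase to the SMD (solvation model based on density) continuum model of toluene at B3LYP-D3(BJ)/def2-SVP, in electronic energy, lowers the barrier, counted from the separated molecules, by 2.1 kcal/mol.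

Where does the step lead, once the ring is closed?

The step shows a reaction energy of -22.2 kcal/mol at B3LYP-D3(BJ)/def2-SVP in the gas phase, in electronic energy, between the minima at the two ends of the path.

The step has a reaction energy of -26.7 kcal/mol at ωB97M-V/def2-TZVP//B3LYP-D3(BJ)/def2-SVP in the gas phase, in electronic energy, between the minima at the two ends of the path.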